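To the forecaster, the atom to watch in `O=[C:1]=[C:7](Cl)Cl.C[C:3]#[CH:9]>>C[C:3]1=[CH:9][C:1](=O)[C:7]1(Cl)Cl` was the ketene carbon C1, as the electrophilic site. As drawn, from left to right, this step is a [2+2] cycloaddition of a ketene with an alkyne to a cyclobutenone. Partner A is `O=[C:1]=[C:7](Cl)Cl`, which bears C1 and C7, and partner B is `[CH:9]#[C:3]C`, which bears C3 and C9.

What can be read off the drawing? C1 carries the oxygen and is joined to C7, and C7 carries the two chlorines. In the alkyne, C3 carries the methyl group and C9 carries the hydrogen. The ring of the product holds the carbonyl carbon, the dichlorinated carbon and both former alkyne carbons.

Which bond should come along sooner? The forecaster reasoned that C9 would be the more exposed and more nucleophilic end of the alkyne. It concluded that C1-C9 would form sooner and would be the more advanced bond at the saddle point. The forecaster argued that C7-C3 would trail and still be long there. The forecaster thought that C7 would take on negative character only as C1-C9 built up.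

How high should the barrier be? The two chlorines should make the ketene more electrophilic and should bring the barrier down. The forecaster judged that an alkyne would be a poorer reactant than an alkene in this closure. The forecaster concluded that these two effects together would still leave a definite barrier above the complex.

What should the saddle point look like as a whole? The forecaster reasoned that one bond would be well under way while the other had hardly started. It concluded that the transition state would be central overall.

Now the calculation, and the geometry comes before any energy. Two bonds form as drawn, C7-C3 and C1-C9. The optimised structure has a C7-C3 distance of 2.90 Å at the transition state. The forecast of 2.70 Å for C7-C3 was 0.20 Å too short. The second forming bond stands as a C1-C9 distance of 1.81 Å. The forecast of 2.12 Å for C1-C9 was 0.31 Å too long. The closed ring ends up with a C7-C3 distance of 1.52 Å at the product end of the path and a C1-C9 distance of 1.49 Å.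

How far have these bonds come at the saddle point? Bond orders are Wiberg bond orders in the IAO basis and charges are IAO charges, at B3LYP-D3(BJ)/def2-SVP. The structure there shows C7-C3 with a bond order of 0.09 at the transition state and C1-C9 with a bond order of 0.49. C7-C1 drops to a single bond between the drawn ends of the step, and C9-C3 goes from triple to double as drawn. On the way, the saddle point has C7-C1 with a bond order of 1.47 and C9-C3 with a bond order of 2.37. C7-C3 has made 9% of its change in bond order, and C1-C9 has made 47% of its change in bond order. On average the two forming bonds stand at 28% of their change in bond order. The blind forecast that the transition state would be central does not hold: the saddle point is early.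

Where does the charge go? Partner B has given up 0.28 e of charge at the transition state, and partner A has taken up 0.28 e of charge at the transition state. On the ketene side, the calculation has a charge of 0.43 e on C1 at the reactant end of the path and then a charge of 0.31 e on C1 at the transition state. On the alkyne side, the terminal carbon shows a charge of -0.25 e on C9 at the reactant end of the path and then a charge of -0.18 e on C9 at the transition state.

Which pair of frontier orbitals is the closer one? The gap from the HOMO of partner A to the LUMO of partner B at B3LYP-D3(BJ)/def2-SVP, 7.8 eV, is larger than the gap from the HOMO of partner B to the LUMO of partner A at B3LYP-D3(BJ)/def2-SVP, 4.7 eV.

What does the approach cost each partner, and what comes back? Unless something else is named, an energy here is an electronic energy at ωB97M-V/def2-TZVP on geometries from B3LYP-D3(BJ)/def2-SVP in the gas phase, and a barrier is counted from the complex of the two partners. The electronic distortion energy of partner A at B3LYP-D3(BJ)/def2-SVP in the gas phase, 23.4 kcal/mol, is larger than that of partner B, 5.2 kcal/mol. Set against that distortion stands an electronic interaction energy of -19.5 kcal/mol between the two distorted partners at the transition state at B3LYP-D3(BJ)/def2-SVP in the gas phase.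

What does the whole path release? From one end to the other, the calculation arrives at a reaction energy of -53.3 kcal/mol in electronic energy between the minima at the two ends of the path at ωB97M-V/def2-TZVP//B3LYP-D3(BJ)/def2-SVP in the gas phase.

That leaves the height of the pass. One figure for it is a 9.2 kcal/mol barrier in electronic energy above the separated molecules at B3LYP-D3(BJ)/def2-SVP in the gas phase. The figure this question turns on is a 19.0 kcal/mol barrier in electronic energy above the complex of the two partners at ωB97M-V/def2-TZVP//B3LYP-D3(BJ)/def2-SVP in the gas phase. The blind forecast of 23.0 kcal/mol for the barrier in electronic energy above the complex of the two partners at ωB97M-V/def2-TZVP//B3LYP-D3(BJ)/def2-SVP in the gas phase was 4.0 kcal/mol too high.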